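`c1coc(-[c:3]2[cH:12][cH:2][c:5]([O:8][CH2:6][CH:10]=[CH2:13])[cH:4][cH:1]2)n1`

A: The bonds to make and break are C2-C13, which forms, and O8-C6, which breaks. The reaction as drawn is `c1coc(-[c:3]2[cH:12][cH:2][c:5]([O:8][CH2:6][CH:10]=[CH2:13])[cH:4][cH:1]2)n1>>c1coc([C:3]2=[CH:12][C@@H:2]([CH2:13][CH:10]=[CH2:6])[C:5](=[O:8])[CH:4]=[CH:1]2)n1`.

B: What kind of step is that?

A: As drawn, from left to right, this step is a Claisen-type [3,3]-sigmatropic rearrangement of an allyl vinyl or allyl aryl ether, sulfide or amine.

B: Read the rest off the structures. What happens to the carbon ring?

A: C5-O8 rises to a double bond, so C5 ends as a ring ketone carbon. C2 keeps its hydrogen and now carries the allyl chain through C13, the terminal carbon of the chain in the reactant. C2-C5 and C2-C12 each drop to a single bond, while C12-C3 and C1-C4 each rise to a double bond.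

B: And the chain itself?

A: C10-C13 drops to a single bond and C6-C10 rises to a double bond, so C6 ends as the terminal carbon. The five-membered ring on C3 stays as drawn.

B: Where was the geometry found?

A: The saddle point and the minima on both sides were optimised at B3LYP-D3(BJ)/def2-SVP in the gas phase. At the saddle point, C2, C5, O8, C6, C10 and C13 form a ring of six atoms with the chair shape. Every other level is a single point on those geometries.

B: Two questions, then. How high is the barrier at that level, and what do the other levels give for the same saddle point?

A: What follows is electronic energy at B3LYP-D3(BJ)/def2-SVP in the gas phase, with each barrier counted from the reactant at its lowest located minimum, wherever nothing else is named. The calculation arrives at a 34.6 kcal/mol barrier at B3LYP-D3(BJ)/def2-SVP in the gas phase, in electronic energy, above the reactant at its lowest located minimum.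

B: And the other levels, one by one?

A: Next stands a 37.9 kcal/mol barrier at B3LYP/def2-SVP//B3LYP-D3(BJ)/def2-SVP in the gas phase, in electronic energy, above the reactant at its lowest located minimum. Then comes a 35.9 kcal/mol barrier at B3LYP/6-31G(d)//B3LYP-D3(BJ)/def2-SVP in the gas phase, in electronic energy, above the reactant at its lowest located minimum. The set closes with a 40.6 kcal/mol barrier at ωB97M-V/def2-TZVP//B3LYP-D3(BJ)/def2-SVP in the gas phase, in electronic energy, above the reactant at its lowest located minimum.

B: Now the reaction energies, in the same order of levels.

A: Starting from the geometry's own level, the step carries a reaction energy of 11.3 kcal/mol at B3LYP-D3(BJ)/def2-SVP in the gas phase, in electronic energy, between the reactant and the product, each at its lowest located minimum. Next stands a reaction energy of 11.7 kcal/mol at B3LYP/def2-SVP//B3LYP-D3(BJ)/def2-SVP in the gas phase, in electronic energy, between the reactant and the product, each at its lowest located minimum. Then comes a reaction energy of 10.9 kcal/mol at B3LYP/6-31G(d)//B3LYP-D3(BJ)/def2-SVP in the gas phase, in electronic energy, between the reactant and the product, each at its lowest located minimum. The set closes with a reaction energy of 9.6 kcal/mol at ωB97M-V/def2-TZVP//B3LYP-D3(BJ)/def2-SVP in the gas phase, in electronic energy, between the reactant and the product, each at its lowest located minimum.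

B: How far does each level stand from the geometry's own level, for the barrier?

A: First the dispersion term: at B3LYP-D3(BJ)/def2-SVP, in electronic energy, the D3(BJ) dispersion term lowers the barrier, counted from the reactant at its lowest located minimum, by 3.3 kcal/mol.

B: And the level with the other basis set?

A: Set against B3LYP-D3(BJ)/def2-SVP, B3LYP/6-31G(d)//B3LYP-D3(BJ)/def2-SVP raises the barrier, counted from the reactant at its lowest located minimum, by 1.3 kcal/mol (this shift includes the effect of dropping the dispersion correction); both barriers are in electronic energy in the gas phase.

B: And the remaining level?

A: Set against B3LYP-D3(BJ)/def2-SVP, ωB97M-V/def2-TZVP//B3LYP-D3(BJ)/def2-SVP raises the barrier, counted from the reactant at its lowest located minimum, by 6.0 kcal/mol; both barriers are in electronic energy in the gas phase.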